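Two molecules, four paths: what exactly differs? Every path starts from the same pair, the diene `CC(=O)O/[CH:1]=[CH:4]/[CH:6]=[CH2:5]` and the alkene `O=C/[CH:8]=[CH:9]/Cl`. C1 of the diene carries the acetoxy group, C8 of the alkene carries the aldehyde group, and C9 carries the chlorine. Two new bonds have to close a six-membered ring, and the diene offers C1 and C5 as its two ends. Which end meets which alkene carbon is the real choice.

On the exo meta path, `CC(=O)O/[CH:1]=[CH:4]/[CH:6]=[CH2:5].O=C/[CH:8]=[CH:9]/Cl>>CC(=O)O[C@H:1]1[CH:4]=[CH:6][CH2:5][C@H:8](C=O)[C@H:9]1Cl`, C5-C8 forms and C1-C9 forms, giving `CC(=O)O[C@H]1C=CC[C@H](C=O)[C@H]1Cl`. On the endo ortho path, `CC(=O)O/[CH:1]=[CH:4]/[CH:6]=[CH2:5].O=C/[CH:8]=[CH:9]/Cl>>CC(=O)O[C@H:1]1[CH:4]=[CH:6][CH2:5][C@H:9](Cl)[C@H:8]1C=O`, the pairing is crossed: C5-C9 forms and C1-C8 forms, giving `CC(=O)O[C@H]1C=CC[C@H](Cl)[C@H]1C=O`. The endo meta path joins the atoms of the exo meta path and ends at `CC(=O)O[C@H]1C=CC[C@@H](C=O)[C@@H]1Cl`. The exo ortho path joins the atoms of the endo ortho path and ends at `CC(=O)O[C@H]1C=CC[C@@H](Cl)[C@@H]1C=O`. Each pairing thus goes by two names, endo and exo, and the products of one pairing differ only in their stereo marks.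

Some things are shared by all four. At each transition state the reacting atoms form a ring of six atoms, and the diene is s-cis. In the ring that results, C6-C4 rises to a double bond, C4-C1 drops to a single bond, C5-C6 drops to a single bond, and C8-C9 drops to a single bond.

What, then, has to be known? How far has each new bond come at its transition state? How high is each barrier? Does the pairing or the name separate the paths?

A measure for the bonds comes before any answer, and here the charges are IAO charges and the bond orders are of Wiberg's kind, in the IAO basis, at B3LYP-D3(BJ)/def2-SVP. Take the exo meta path. C5-C8 has made 32% of its change in bond order at the transition state of the exo meta path, and C1-C9 has made 39% of its change in bond order. Now the crossed pairing. C5-C9 has made 47% of its change in bond order at the transition state of the endo ortho path, and C1-C8 has made 20% of its change in bond order. Back to the atoms of the opening pairing, under the other name. C5-C8 has made 31% of its change in bond order at the transition state of the endo meta path, and C1-C9 has made 41% of its change in bond order. One path remains. C5-C9 has made 47% of its change in bond order at the transition state of the exo ortho path, and C1-C8 has made 23% of its change in bond order.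

Those are bonds; what about heights? What follows is electronic energy at ωB97M-V/def2-TZVP on geometries from B3LYP-D3(BJ)/def2-SVP in the gas phase wherever nothing else is named, with each barrier counted from the separated molecules. The calculation arrives at a barrier on the exo meta path of 18.8 kcal/mol in electronic energy above the separated molecules at ωB97M-V/def2-TZVP//B3LYP-D3(BJ)/def2-SVP in the gas phase. Beside it stands a barrier on the endo ortho path of 15.6 kcal/mol in electronic energy above the separated molecules at ωB97M-V/def2-TZVP//B3LYP-D3(BJ)/def2-SVP in the gas phase. Then comes a barrier on the endo meta path of 17.8 kcal/mol in electronic energy above the separated molecules at ωB97M-V/def2-TZVP//B3LYP-D3(BJ)/def2-SVP in the gas phase. The remaining path comes to a barrier on the exo ortho path of 17.4 kcal/mol in electronic energy above the separated molecules at ωB97M-V/def2-TZVP//B3LYP-D3(BJ)/def2-SVP in the gas phase. How wide is the spread? The four values show a range of 3.2 kcal/mol between the lowest and the highest value of the barrier in electronic energy above the separated molecules at ωB97M-V/def2-TZVP//B3LYP-D3(BJ)/def2-SVP in the gas phase in the series.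

What can be said of the two names on the crossed pairing? The endo ortho path is favoured over the exo ortho path, of the paths computed. In numbers, from the endo ortho path to the exo ortho path the barrier in electronic energy above the separated molecules at ωB97M-V/def2-TZVP//B3LYP-D3(BJ)/def2-SVP in the gas phase goes up by 1.8 kcal/mol, from 15.6 kcal/mol to 17.4 kcal/mol. Over all four, the lowest barrier in electronic energy above the separated molecules at ωB97M-V/def2-TZVP//B3LYP-D3(BJ)/def2-SVP in the gas phase in the series is 15.6 kcal/mol, on the endo ortho path.

A sceptic now takes the variables one at a time. Keep endo and compare the two pairings: the barrier in electronic energy above the separated molecules at ωB97M-V/def2-TZVP//B3LYP-D3(BJ)/def2-SVP in the gas phase on the endo ortho path, 15.6 kcal/mol, is lower than that on the endo meta path, 17.8 kcal/mol. Keep exo and do the same: the barrier in electronic energy above the separated molecules at ωB97M-V/def2-TZVP//B3LYP-D3(BJ)/def2-SVP in the gas phase on the exo ortho path, 17.4 kcal/mol, is lower than that on the exo meta path, 18.8 kcal/mol. Across both differences at once, the barrier in electronic energy above the separated molecules at ωB97M-V/def2-TZVP//B3LYP-D3(BJ)/def2-SVP in the gas phase on the endo meta path, 17.8 kcal/mol, and that on the exo ortho path, 17.4 kcal/mol, are about the same.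

What do the two alkene carbons carry at the saddle point? One pairing offers a charge of -0.20 e on C8 at the transition state of the exo meta path and a charge of -0.13 e on C9. The crossed pairing offers a charge of -0.22 e on C8 at the transition state of the endo ortho path and a charge of -0.10 e on C9.

Where on the way to the products do the saddle points lie? In the calculation, the transition state is early in all four paths. And on the crossed pairing, which of the two new bonds has come further? At the transition state of the endo ortho path, C5-C9 is further along than C1-C8, and at the transition state of the exo ortho path, C1-C8 is less advanced than C5-C9.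

What of the far side, the four products themselves? Their energies stand, in rising order of the reaction energy in electronic energy between the separate, relaxed molecules of the two sides at ωB97M-V/def2-TZVP//B3LYP-D3(BJ)/def2-SVP in the gas phase: the endo meta path, -46.2 kcal/mol, and the endo ortho path, -45.9 kcal/mol, and the exo ortho path, -45.9 kcal/mol, and the exo meta path, -45.2 kcal/mol, about the same.

One check remains: how far does the gap between the two ortho paths hang on the method? The geometry's own method gives a barrier on the endo ortho path of 8.2 kcal/mol in electronic energy above the separated molecules at B3LYP-D3(BJ)/def2-SVP in the gas phase. Its partner is a barrier on the exo ortho path of 9.7 kcal/mol in electronic energy above the separated molecules at B3LYP-D3(BJ)/def2-SVP in the gas phase.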